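`c1cc([C@@H:6]2[CH:4]=[CH:9][CH2:7][N:3]=[N:8]2)co1>>c1cc(/[CH:6]=[CH:4]\[CH:9]=[CH2:7])co1.[N:8]#[N:3]`

`CC[C@H:6]1[CH:4]=[CH:9][CH2:7][N:3]=[N:8]1>>CC/[CH:6]=[CH:4]\[CH:9]=[CH2:7].[N:3]#[N:8]`

One class holds both reactions shown: taken from left to right as drawn, either one is a retro-Diels-Alder loss of dinitrogen from a 3,6-dihydropyridazine to a diene.

In the 3-furyl member and the ethyl member alike, the left-hand side is one molecule, built on a six-membered ring of C6, C4, C9, C7, N3 and N8. The right-hand side of each is two molecules: an open chain of the four carbons C6, C4, C9 and C7, and dinitrogen, made up of N3 and N8. C6-N8 and C7-N3 stand on the left-hand side and are gone on the right-hand side, and the ring is gone with them. The right-hand side has no bond between atoms that are unbonded on the left-hand side; its new bonds are new in multiplicity. C6-C4 and C9-C7 are single on the left and double on the right, C4-C9 is double on the left and single on the right, and N3-N8 is double on the left and triple on the right. The one group that is changed is the substituent on C6: a 3-furyl group in the 3-furyl member, an ethyl group in the ethyl member. On the left-hand side it stands directly on C6, an atom bonded to N8. On the right-hand side it stands directly on C6 again, at the end of the diene, and C7 is the methylene end.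

The reaction energies compared are electronic ones, for the gas phase; lower means more negative or less positive, and a lower member is named only where the two differ by more than 1.0 kcal/mol; at neither level is a structure relaxed again: reactants and products stand as optimised at B3LYP-D3(BJ)/def2-SVP; either member's reaction energy is a difference between the separate, relaxed molecules of the two sides: right-hand side less left-hand side.

At B3LYP-D3(BJ)/def2-SVP the reaction energy of the 3-furyl member is -36.5 kcal/mol and that of the ethyl member -32.1 kcal/mol; the two differ by 4.4 kcal/mol, with the 3-furyl member the lower.

The 3-furyl member's reaction energy at ωB97M-V/def2-TZVP amounts to -39.5 kcal/mol, the ethyl member's to -36.9 kcal/mol: the 3-furyl member is lower in reaction energy by 2.6 kcal/mol.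

The difference, the ethyl member's reaction energy less the 3-furyl member's, is what a formal exchange would cost or give: the ethyl member's reaction forwards together with the 3-furyl member's backwards.

The step from B3LYP-D3(BJ)/def2-SVP to ωB97M-V/def2-TZVP changes the reaction energy of the 3-furyl member by -3.0 kcal/mol and that of the ethyl member by -4.8 kcal/mol; that takes the difference from +4.4 kcal/mol to +2.6 kcal/mol: a change of 1.8 kcal/mol.

The count for this class covers 315 pairs built from 253 reactions: this change of level shifts a reaction energy by 4.5 kcal/mol and the difference within a pair by 0.5 kcal/mol, median sizes; in eight pairs out of ten the difference changes by at most 1.2 kcal/mol; for the 240 pairs that can be ranked at B3LYP-D3(BJ)/def2-SVP, the ranking at ωB97M-V/def2-TZVP is the same in 201, reversed in none and too close to call in 39; the pairs counted for the class include this pair.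

For one more pair from the class, the difference at ωB97M-V/def2-TZVP can be put equal to the one at B3LYP-D3(BJ)/def2-SVP, a rule that is off by 1.2 kcal/mol or less eight times out of ten; in 201 of the 240 ranked pairs the lower member stays the same; single reaction energies are shifted at least twice as much, 4.5 kcal/mol against 0.5 kcal/mol in the median; the accuracy of either level is not what these counts test.

This pair's own difference changes by 1.8 kcal/mol between the two settings, outside the rule's 1.2 kcal/mol; the ranking is the same both times: the 3-furyl member lies lower at B3LYP-D3(BJ)/def2-SVP and at ωB97M-V/def2-TZVP.

How often such an estimate holds was counted on some computed cases of the class; for further cases it may hold less often.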